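`COC(=O)C[C@H:4](C)[C:3](=O)[CH:6]=[N+:5]=[N-:1]`

Which bonds change in this step, and what does its barrier say for a next step of its class? The ketone carbon C3 stands between the diazo carbon C6 and the stereocentre C4, as drawn in `COC(=O)C[C@H:4](C)[C:3](=O)[CH:6]=[N+:5]=[N-:1]>>COC(=O)C[C@H:4](C)[CH:6]=[C:3]=O.[N:5]#[N:1]`. The step drawn here, read from left to right, is a Wolff rearrangement. In the diazo ketone `COC(=O)C[C@H:4](C)[C:3](=O)[CH:6]=[N+:5]=[N-:1]`, C6 bears one hydrogen and the chain of N5 and N1, with a positive formal charge on N5 and a negative one on N1. C4 bears one hydrogen, a methyl group and a methylene group that leads on to the methyl ester group. C3 bears the carbonyl oxygen. One bond forms and two break: C4-C6 forms, C4-C3 breaks and C6-N5 breaks. C3-C6 rises to a double bond, and N5-N1 rises to a triple bond, the bond of the departing dinitrogen `N#N`. In the ketene `COC(=O)C[C@H:4](C)[CH:6]=[C:3]=O`, C3 has two double bonds, one to C6 and one to its oxygen, while C6 bears C4 and its hydrogen, and no formal charge remains. Counted from the reactant at its lowest located minimum: electronic energies, gas phase, geometries from B3LYP-D3(BJ)/def2-SVP throughout. Between B3LYP/def2-SVP and B3LYP-D3(BJ)/def2-SVP this step's barrier moves by -0.9 kcal/mol: from 45.4 kcal/mol to 44.5 kcal/mol. That move has a median of 0.0 kcal/mol in its class (107 steps computed alike) and runs from -0.8 kcal/mol to +0.7 kcal/mol in eight of ten: this step lies under the lower end of that span. The class's median move is small, 0.0 kcal/mol, so it is the allowance that counts; the barrier at B3LYP-D3(BJ)/def2-SVP of a next step computed alike is estimated by its barrier at B3LYP/def2-SVP with the class's median added, give or take 0.8 kcal/mol: eight of ten or more of the counted steps lay inside. With nothing added this step's barriers at B3LYP/def2-SVP and at B3LYP-D3(BJ)/def2-SVP lie 0.9 kcal/mol apart; adding the median gives 45.4 kcal/mol and leaves 0.9 kcal/mol: outside the allowance. This step is itself among the 107 steps counted. With the geometries unchanged, a better level, ωB97M-V/def2-TZVP, gives this step a barrier of 36.3 kcal/mol.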